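`CC(C)/[CH:9]=[S+:6]/[O-:1].C/[CH:5]=[CH:7]/C(F)(F)F>>CC(C)[C@@H:9]1[S:6][O:1][C@H:7](C(F)(F)F)[C@H:5]1C`

`CC(C)/[CH:9]=[S+:6]/[O-:1].C/[CH:5]=[CH:7]/C>>CC(C)[C@@H:9]1[S:6][O:1][C@H:7](C)[C@H:5]1C`

One class holds both reactions shown: taken from left to right as drawn, either one is a 1,3-dipolar cycloaddition of a sulfine (a thiocarbonyl oxide) to an alkene.

One group is changed between the two reactions: the trifluoromethyl member carries a trifluoromethyl group on C7 where the methyl member carries a methyl group. On the left-hand side of each stand two separate molecules. One is the sulfine, with an isopropyl group on C9, a double bond C9-S6, a positive charge on S6 and a negative charge on O1. The other is the alkene, with a double bond C5-C7, a methyl group on C5 and the changed group on C7. On the right-hand side stands one neutral molecule, a five-membered ring running C9, S6, O1, C7, C5 and back to C9. Two bonds are new there, for both members: C9-C5 and O1-C7. No bond is gone outright. C9-S6 drops to a single bond, and C5-C7 drops to a single bond. The charges on S6 and O1 are gone as well. The changed group sits directly on an atom whose bonds change: on the left-hand side on the alkene carbon C7, and on the right-hand side on the ring carbon C7, which now has bonds to O1 and C5.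

Only the kind of energy changes; level and medium stay B3LYP-D3(BJ)/def2-SVP and the gas phase; reactants and products keep the structures optimised at B3LYP-D3(BJ)/def2-SVP, where their harmonic frequencies are computed as well; which member has the lower, that is the more negative, reaction energy is said only for differences above 1.0 kcal/mol; a reaction energy is, for both members, the difference between the separate, relaxed molecules of the two sides, left-hand side subtracted from right-hand side; each free energy is that of ideal gases at 1 atm and 298.15 K; both reactions join two molecules into one; the entropy lost with the free motion of two molecules enters only the free energy, with a plus sign. The trifluoromethyl member's reaction energy in electronic energy amounts to -44.5 kcal/mol, the methyl member's to -45.7 kcal/mol; the difference comes to 1.2 kcal/mol, and the lower value belongs to the methyl member. The reaction energies in free energy are -24.8 kcal/mol (the trifluoromethyl member) and -27.5 kcal/mol (the methyl member); the methyl member's reaction energy is the lower of the two, by 2.7 kcal/mol. Subtracting the trifluoromethyl member's reaction energy from the methyl member's gives the energy of a formal exchange: the methyl member's reaction forwards, the trifluoromethyl member's backwards. The trifluoromethyl member's reaction energy shifts by +19.7 kcal/mol between electronic energy and free energy; the methyl member's shifts by +18.2 kcal/mol; the difference reads -1.2 kcal/mol in electronic energy and -2.7 kcal/mol in free energy and so changes by 1.5 kcal/mol. Within the class (480 counted pairs from 376 reactions), a pair's difference changes by a median of 0.5 kcal/mol, against 18.6 kcal/mol for a reaction energy alone, both as sizes; in eight pairs out of ten the change is 1.0 kcal/mol or less; a lower member is named in electronic energy in 374 pairs; in free energy that member stays lower in 337, gives way in none, and the call is too close in 37; this pair was itself counted. If a further pair from the class is to be judged, take the difference as it stands in electronic energy and use that value in free energy: eight pairs out of ten stay within 1.0 kcal/mol; in 337 of the 374 ranked pairs the lower member stays the same; single reaction energies are shifted at least twice as much, 18.6 kcal/mol against 0.5 kcal/mol in the median; the 1.0 kcal/mol reflects how the differences scatter, not how accurate the harmonic treatment is. This pair's own difference changes by 1.5 kcal/mol between the two settings, outside the rule's 1.0 kcal/mol; and the methyl member keeps the lower reaction energy from electronic energy to free energy.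

How often such an estimate holds was counted on some computed cases of the class; for further cases it may hold less often.

Oxidised sulfur needs a larger basis than def2-SVP. B3LYP-D3(BJ)/def2-SVP puts the electronic reaction energies too low: on the same geometries ωB97M-V/def2-TZVP gives -35.2 kcal/mol for the trifluoromethyl member and -37.9 kcal/mol for the methyl member.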